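Draw the two partners side by side. The azide `C=C[N:4]=[N+:1]=[N-:3]` carries a vinyl group on N4, has N1 in the middle, and ends in N3, which has nothing on it. The alkyne `c1cc([C:7]#[CH:8])co1` carries a furan ring on C7, while C8 holds a single hydrogen. Either way the product is a five-membered ring of three nitrogens and two carbons. The same two molecules go in on both paths, and what differs is which carbon meets which nitrogen.

On the substituted carbon at substituted nitrogen path, `C=C[N:4]=[N+:1]=[N-:3].c1cc([C:7]#[CH:8])co1>>C=C[n:4]1[n:1][n:3][cH:8][c:7]1-c1ccoc1`, N4-C7 forms and N3-C8 forms. Its product `C=Cn1nncc1-c1ccoc1` has the furan ring and the vinyl group on neighbouring ring atoms. On the substituted carbon at terminal nitrogen path, `C=C[N:4]=[N+:1]=[N-:3].c1cc([C:7]#[CH:8])co1>>C=C[n:4]1[n:1][n:3][c:7](-c2ccoc2)[cH:8]1`, N4-C8 forms and N3-C7 forms. Its product `C=C[n:4]1[cH:8][c:7](-c2ccoc2)[n:3][n:1]1` has the two groups on ring atoms with C8 between them.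

The forecaster reasoned that N4 would be the more nucleophilic end of the azide and N3 the more electrophilic one. The forecaster thought that the furan ring would push density onto C7, and that C8 would be the more electrophilic carbon of the alkyne, a premise that probably has the polarity backwards, since a donating ring pushes density onto the far carbon, C8. From that premise it reasoned that the best orbital match would pair N4 with C8 and N3 with C7. The forecaster argued that the other pairing would bring the furan ring on C7 right beside the vinyl group on N4 during ring closure, and that the two groups would get in each other's way. The forecaster expected that the substituted carbon at terminal nitrogen path would have the lower barrier.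

What follows is electronic energy at ωB97M-V/def2-TZVP on geometries from B3LYP-D3(BJ)/def2-SVP in the gas phase, with each barrier counted from the separated molecules, wherever nothing else is named. As for the barriers on the two paths, the blind forecast that the substituted carbon at terminal nitrogen path would have the lower barrier does not hold: the barrier in electronic energy above the separated molecules at ωB97M-V/def2-TZVP//B3LYP-D3(BJ)/def2-SVP in the gas phase on the substituted carbon at terminal nitrogen path, 20.6 kcal/mol, and that on the substituted carbon at substituted nitrogen path, 20.2 kcal/mol, are about the same.

What do the two transition states look like? Bond lengths and bond orders are the place to look. By bond order is meant the Wiberg bond order in the IAO basis, at B3LYP-D3(BJ)/def2-SVP.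

Take the path where the furan-bearing carbon meets the vinyl-bearing nitrogen. There, N3-C8 at the transition state of the substituted carbon at substituted nitrogen path, 2.09 Å, is shorter than N4-C7, 2.28 Å. Now the other pairing, with the furan-bearing carbon at the bare nitrogen. Here, N4-C8 at the transition state of the substituted carbon at terminal nitrogen path, 2.19 Å, and N3-C7, 2.21 Å, are about the same. At the transition state of the substituted carbon at terminal nitrogen path, N4-C8 and N3-C7 are about equally far along. Setting the two geometries side by side, the synchronicity at the transition state of the substituted carbon at substituted nitrogen path, 0.85, is smaller than that at the transition state of the substituted carbon at terminal nitrogen path, 1.00. On how far the forming bonds have come, the mean share of their change in bond order that the two forming bonds have made at the transition state of the substituted carbon at terminal nitrogen path, 22%, and that at the transition state of the substituted carbon at substituted nitrogen path, 22%, are about the same. As for where each transition state sits along its path, the transition state is early in both paths.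

Back to the energy gap between the two routes. The barrier in electronic energy above the separated molecules at ωB97M-V/def2-TZVP//B3LYP-D3(BJ)/def2-SVP in the gas phase of the substituted carbon at substituted nitrogen path and that of the substituted carbon at terminal nitrogen path lie 0.4 kcal/mol apart, which counts as about the same. On these numbers, the substituted carbon at substituted nitrogen path and the substituted carbon at terminal nitrogen path lie too close to name a winner.

The two products differ as well, one with its groups on neighbouring ring atoms, the other with them apart. For these two products, the reaction energy in electronic energy between the separate, relaxed molecules of the two sides at ωB97M-V/def2-TZVP//B3LYP-D3(BJ)/def2-SVP in the gas phase on the substituted carbon at substituted nitrogen path, -70.7 kcal/mol, is higher than that on the substituted carbon at terminal nitrogen path, -72.3 kcal/mol.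

One more pair of barriers remains, from the method behind the geometries. The barrier in electronic energy above the separated molecules at B3LYP-D3(BJ)/def2-SVP in the gas phase on the substituted carbon at terminal nitrogen path, 14.2 kcal/mol, and that on the substituted carbon at substituted nitrogen path, 13.8 kcal/mol, are about the same.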